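Which bonds have to be made and broken in `O=C(O)[C:7](=O)[C:6](=[O:4])[O:3]O>>[O+:4]#[C-:6].O=C(O)[C:7](=O)[O:3]O`? C7-O3 forms. C7-C6 breaks, and C6-O3 breaks. C6-O4 is drawn double in the reactant and triple in the carbon monoxide that leaves. So O3, joined to C6 on the left, stands on C7 on the right, still bearing its hydroxy group, and C6 departs with O4 alone.

A sceptic asks next what stands behind any number for this step. Where were the structures found? The saddle point and the minima on both sides were optimised at B3LYP-D3(BJ)/def2-SVP, and every other level here is a single point on those geometries. At the saddle point, three of the four labelled atoms form a ring, and a bond that changes lies outside it.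

Three things are open. How high is the barrier, what does the step release or cost, and how far do these numbers differ from level to level? Energies are given in electronic energy at B3LYP-D3(BJ)/def2-SVP in the gas phase, unless something else is named, and a barrier is counted from the minimum at the reactant end of the path. The calculation puts the step at a 44.5 kcal/mol barrier in electronic energy above the minimum at the reactant end of the path at B3LYP-D3(BJ)/def2-SVP in the gas phase. The same step carries a -1.5 kcal/mol reaction energy in electronic energy between the minima at the two ends of the path at B3LYP-D3(BJ)/def2-SVP in the gas phase.

What does the dispersion term contribute? With that term taken off, the computed step has a 44.2 kcal/mol barrier in electronic energy above the minimum at the reactant end of the path at B3LYP/def2-SVP//B3LYP-D3(BJ)/def2-SVP in the gas phase. Its two ends stand at a -2.8 kcal/mol reaction energy in electronic energy between the minima at the two ends of the path at B3LYP/def2-SVP//B3LYP-D3(BJ)/def2-SVP in the gas phase. At B3LYP-D3(BJ)/def2-SVP, in electronic energy, the D3(BJ) dispersion term moves the barrier, counted from the minimum at the reactant end of the path, by 0.3 kcal/mol, which counts as about the same.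

The next question goes to M06-2X/def2-TZVP: what stands there for each of the two energies? On those geometries, the step comes out with a 45.2 kcal/mol barrier in electronic energy above the minimum at the reactant end of the path at M06-2X/def2-TZVP//B3LYP-D3(BJ)/def2-SVP in the gas phase. For the two ends, the same geometries carry a -8.5 kcal/mol reaction energy in electronic energy between the minima at the two ends of the path at M06-2X/def2-TZVP//B3LYP-D3(BJ)/def2-SVP in the gas phase. How far is that barrier from the one at the geometry's own level? In electronic energy in the gas phase, the change from B3LYP-D3(BJ)/def2-SVP to M06-2X/def2-TZVP//B3LYP-D3(BJ)/def2-SVP moves the barrier, counted from the minimum at the reactant end of the path, by 0.8 kcal/mol, which counts as about the same.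

One more round of single points remains to be checked. On the same geometries, the step has a 44.1 kcal/mol barrier in electronic energy above the minimum at the reactant end of the path at ωB97M-V/def2-TZVP//B3LYP-D3(BJ)/def2-SVP in the gas phase. The two ends of the step stand at a -8.5 kcal/mol reaction energy in electronic energy between the minima at the two ends of the path at ωB97M-V/def2-TZVP//B3LYP-D3(BJ)/def2-SVP in the gas phase. The same question applies to this barrier: how far does it lie from the first one? In electronic energy in the gas phase, the change from B3LYP-D3(BJ)/def2-SVP to ωB97M-V/def2-TZVP//B3LYP-D3(BJ)/def2-SVP moves the barrier, counted from the minimum at the reactant end of the path, by 0.4 kcal/mol, which counts as about the same.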